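Start with the nitrone `COc1cccc(/[CH:7]=[N+:2](/C)[O-:4])c1`. C7 carries one hydrogen and an aryl ring with a methoxy group on it, and C7 is double-bonded to N2. N2 carries a methyl group and O4, with a formal plus on nitrogen and a formal minus on oxygen. The partner is the alkyne `C[C:6]#[C:8]Br`, a small molecule with a methyl group on C6 and a bromine on C8. Nothing else sits next to its triple bond.

The nitrone reacts through C7 and O4, and the alkyne offers two carbons, so there are two ways to join them. In the first way, drawn as `COc1cccc(/[CH:7]=[N+:2](/C)[O-:4])c1.C[C:6]#[C:8]Br>>COc1cccc([C@@H:7]2[N:2](C)[O:4][C:8](Br)=[C:6]2C)c1`, C7-C6 forms and O4-C8 forms. That puts the bromine on the carbon attached to oxygen in the product `COc1cccc([C@H:7]2[C:6](C)=[C:8](Br)[O:4][N:2]2C)c1`, with the methyl group on the carbon attached to C7. In the second way, drawn as `COc1cccc(/[CH:7]=[N+:2](/C)[O-:4])c1.C[C:6]#[C:8]Br>>COc1cccc([C@@H:7]2[N:2](C)[O:4][C:6](C)=[C:8]2Br)c1`, C7-C8 forms and O4-C6 forms. The product `COc1cccc([C@H:7]2[C:8](Br)=[C:6](C)[O:4][N:2]2C)c1` then has the methyl group on the carbon attached to oxygen and the bromine on the carbon attached to C7. Call these the bromo-bearing carbon at oxygen path and the bromo-bearing carbon at carbon path. Both products hold a ring of five atoms: C7, N2, O4 and the two former alkyne carbons. In both, C7-N2 drops to a single bond and C6-C8 drops from a triple to a double bond.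

The forecaster reasoned that electronics should settle the choice. The forecaster thought that the bromine would soothe the charge on C8 while C7-C6 ran ahead of the closure at oxygen. It reasoned that the nucleophilic oxygen would attach to the more electrophilic carbon bearing the halogen. The forecaster expected that C6 on the rival path would carry the charge with no stabilising group. It argued that the oxygen would be forced there onto the more electron-rich carbon. The forecaster expected that the bromo-bearing carbon at oxygen path would have the lower barrier. It also named a figure for the gap that would separate the two paths.

Energies are given in electronic energy at ωB97M-V/def2-TZVP//B3LYP-D3(BJ)/def2-SVP in the gas phase and a barrier is counted from the separated molecules, unless something else is named. On the order of the two, the blind forecast that the bromo-bearing carbon at oxygen path would have the lower barrier does not hold: the barrier in electronic energy above the separated molecules at ωB97M-V/def2-TZVP//B3LYP-D3(BJ)/def2-SVP in the gas phase on the bromo-bearing carbon at oxygen path, 15.7 kcal/mol, is higher than that on the bromo-bearing carbon at carbon path, 14.2 kcal/mol. The blind forecast of 2.0 kcal/mol for the gap by which the bromo-bearing carbon at oxygen path would lie below the other, both barriers taken in electronic energy above the separated molecules at ωB97M-V/def2-TZVP//B3LYP-D3(BJ)/def2-SVP in the gas phase, came out 3.5 kcal/mol too large.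

With both barriers named, the next question is how far each path has come at its transition state. The bond orders are of Wiberg's kind, in the IAO basis and the charges are IAO charges, at B3LYP-D3(BJ)/def2-SVP. In both paths the reacting atoms form a ring of five atoms at the transition state. The transition state is early in both paths. Looking at the new bonds one by one, C7-C6 has made 30% of its change in bond order at the transition state of the bromo-bearing carbon at oxygen path, and O4-C8 has made 32% of its change in bond order. O4-C8 and C7-C6 are about equally far along at the transition state of the bromo-bearing carbon at oxygen path. Turning to the bromo-bearing carbon at carbon path, C7-C8 has made 32% of its change in bond order at the transition state of the bromo-bearing carbon at carbon path, and O4-C6 has made 29% of its change in bond order.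

That brings the fork back to its barriers. The bromo-bearing carbon at carbon path is favoured over the bromo-bearing carbon at oxygen path, of the paths computed. Put as a gap, the barrier in electronic energy above the separated molecules at ωB97M-V/def2-TZVP//B3LYP-D3(BJ)/def2-SVP in the gas phase of the bromo-bearing carbon at oxygen path lies 1.5 kcal/mol above that of the bromo-bearing carbon at carbon path.

What differs between the two transition states? Start with the nitrone. At its carbon end, the charge on C7 at the transition state of the bromo-bearing carbon at carbon path, -0.02 e, and that at the transition state of the bromo-bearing carbon at oxygen path, -0.03 e, are about the same. At its oxygen end, the charge on O4 at the transition state of the bromo-bearing carbon at carbon path, -0.44 e, is more negative than that at the transition state of the bromo-bearing carbon at oxygen path, -0.41 e. The alkyne comes next. On the bromo-bearing carbon at carbon path the alkyne has C8 with a charge of -0.25 e at the transition state of the bromo-bearing carbon at carbon path and C6 with a charge of 0.02 e. On the bromo-bearing carbon at oxygen path the alkyne has C8 with a charge of -0.14 e at the transition state of the bromo-bearing carbon at oxygen path and C6 with a charge of -0.10 e.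

As for the two ring products, the reaction energy in electronic energy between the separate, relaxed molecules of the two sides at ωB97M-V/def2-TZVP//B3LYP-D3(BJ)/def2-SVP in the gas phase on the bromo-bearing carbon at oxygen path, -49.8 kcal/mol, is higher than that on the bromo-bearing carbon at carbon path, -52.2 kcal/mol. Last comes a second look at the two barriers, where the barrier in electronic energy above the separated molecules at B3LYP-D3(BJ)/def2-SVP in the gas phase on the bromo-bearing carbon at oxygen path, 11.5 kcal/mol, is higher than that on the bromo-bearing carbon at carbon path, 9.8 kcal/mol.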